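A: Look at the bonds in `C/[CH:7]=[CH:9]/[C+](F)[CH:6]=[CH2:4]>>C[C@H:7]1[CH2:4][CH+:6]C(F)=[CH:9]1`. C4-C7 forms. C4-C6 drops to a single bond. C9-C7 drops to a single bond. The bond from C9 to the fluorine-bearing carbon rises to a double bond.

B: Does anything break outright?

A: No bond is drawn as breaking. C4 is the methylene end of the open chain, and C7 carries the methyl group. The drawing puts the positive charge on the fluorine-bearing carbon in the reactant and on C6 in the product. The product's ring has five members, and the methyl group stands outside it. That ring keeps one carbon-carbon double bond, with the fluorine on one of its ends.

A: The step drawn here, read from left to right, is a 4 pi electrocyclic ring closure of a pentadienyl cation.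

B: Then here are the open questions. How high is the saddle point? Does that height stay the same number when the kind of energy changes? And where does the step end, measured from its start?

A: Begin with the convention: barriers are counted from the reactant at its lowest located minimum; unless something else is named they are given in electronic energy, in the gas phase, at ωB97M-V/def2-TZVP//B3LYP-D3(BJ)/def2-SVP. The closure faces a barrier in electronic energy above the reactant at its lowest located minimum at ωB97M-V/def2-TZVP//B3LYP-D3(BJ)/def2-SVP in the gas phase that comes to 18.7 kcal/mol.

B: That is the bare electronic number. Let us put in the vibrations, one term at a time, beginning with the zero-point term.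

A: The closure then shows a barrier in electronic energy with zero-point energy above the reactant at its lowest located minimum at ωB97M-V/def2-TZVP//B3LYP-D3(BJ)/def2-SVP in the gas phase that comes to 18.2 kcal/mol.

B: Next comes enthalpy.

A: The calculation arrives at a barrier in enthalpy above the reactant at its lowest located minimum at ωB97M-V/def2-TZVP//B3LYP-D3(BJ)/def2-SVP in the gas phase that comes to 17.5 kcal/mol. Alongside that, going from electronic energy to enthalpy at B3LYP-D3(BJ)/def2-SVP in the gas phase lowers the barrier, counted from the reactant at its lowest located minimum, by 1.2 kcal/mol.

B: And the free energy?

A: The free energy of activation is the Gibbs free energy of the transition state minus that of the reactant, which is the enthalpy of activation minus the temperature times the entropy of activation. Here the step has a barrier in free energy (harmonic, 1 atm) above the reactant at its lowest located minimum at ωB97M-V/def2-TZVP//B3LYP-D3(BJ)/def2-SVP in the gas phase that comes to 19.2 kcal/mol.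

B: The low modes can be handled another way. What happens then?

A: Handled that way, the step has a barrier in free energy (low modes after Grimme, 1 atm) above the reactant at its lowest located minimum at ωB97M-V/def2-TZVP//B3LYP-D3(BJ)/def2-SVP in the gas phase that comes to 19.1 kcal/mol.

B: The last item on the list is the standard state. What does a change of it do?

A: In the harmonic treatment the step has a barrier in free energy (harmonic, 1 M) above the reactant at its lowest located minimum at ωB97M-V/def2-TZVP//B3LYP-D3(BJ)/def2-SVP in the gas phase that comes to 19.2 kcal/mol. With the other treatment of the low modes it has a barrier in free energy (low modes after Grimme, 1 M) above the reactant at its lowest located minimum at ωB97M-V/def2-TZVP//B3LYP-D3(BJ)/def2-SVP in the gas phase that comes to 19.1 kcal/mol.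

B: Several numbers, then, for one saddle point. The last question is where the step leads.

A: The closure has a reaction energy of -1.9 kcal/mol in electronic energy between the minima at the two ends of the path at B3LYP-D3(BJ)/def2-SVP in the gas phase. The step ends with a reaction energy of -5.1 kcal/mol in electronic energy between the minima at the two ends of the path at ωB97M-V/def2-TZVP//B3LYP-D3(BJ)/def2-SVP in the gas phase.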